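We start with what the forecaster has in front of it: the structures, the bonds that change, the level, the medium and the question asked. It has no number from the calculation, no energy and no distance. Let us put the same drawing on the board: `O=C(C(F)(F)F)[C:2]([S:9][CH2:3][CH:1]=[CH2:4])=[CH2:7]>>O=C(C(F)(F)F)[C:2](=[S:9])[CH2:7][CH2:4][CH:1]=[CH2:3]`. As drawn, from left to right, this step is a Claisen-type [3,3]-sigmatropic rearrangement of an allyl vinyl or allyl aryl ether, sulfide or amine.

Let us read the drawing slowly. On the left, S9 carries the allyl chain through C3, and C3 is joined to C1, which is doubly bonded to the methylene end C4. S9 also sits on C2, and C2 carries the trifluoroacetyl group and a double bond to the methylene end C7. Across the arrow, C7-C4 forms and S9-C3 breaks. C2-S9 rises to a double bond, C3-C1 rises to a double bond, C7-C2 drops to a single bond and C1-C4 drops to a single bond. The reacting atoms S9, C3, C1, C4, C7 and C2 make a ring of six atoms at the transition state, and the path under discussion has the boat form, the six lying roughly as in the boat form of cyclohexane.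

Now to the reasoning. The forecaster reasoned that the trifluoroacetyl group would pull electron density away from C2 and C7. It reasoned that this pull would make C7 more electrophilic and ease the new bond to C4. The forecaster thought that the long and weak bonds of sulfur to carbon would allow a long S9-C3 bond at the transition state. It pictured the new C7-C4 bond as long there too. It expected a weak carbon-sulfur bond and a moderately stabilized thioketone product to keep the two bond changes roughly balanced. The forecaster concluded that the transition state would be central. It expected the boat form to add to the barrier compared with a chair form. It guessed one figure for that barrier and one distance each for S9-C3 and C7-C4.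

Now to the calculation. From left to right on the board, the path has a single stage. Take the sulfur end of the ring. The optimised structure has an S9-C3 distance of 1.83 Å at the reactant end of the path. The calculation then finds an S9-C3 distance of 2.39 Å at the transition state. The forecast of 2.45 Å for S9-C3 is 0.06 Å longer than the calculated value and counts as a hit.

Over at the carbon end, the finished bond stands on the board with a C7-C4 distance of 1.55 Å at the product end of the path. Now we step back along the path to a C7-C4 distance of 2.12 Å at the transition state. The forecast of 2.35 Å for C7-C4 is 0.23 Å longer than the calculated value.

We want bond orders next, and one convention goes on the board: by bond order is meant the Wiberg bond order in the IAO basis, by charge the IAO charge, at B3LYP-D3(BJ)/def2-SVP. The two bonds that form and break show a bond order of 0.44 for C7-C4 at the transition state and a bond order of 0.43 for S9-C3. Around the ring the calculation reports a bond order of 1.38 for C2-S9 and a bond order of 1.47 for C3-C1. The remaining two ring bonds come in with a bond order of 1.41 for C7-C2 and a bond order of 1.42 for C1-C4.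

How far has each bond travelled? C7-C4 stands at 45% of its change in bond order, and S9-C3 stands at 56% of its change in bond order. The two forming and breaking bonds have made 51% of their change in bond order on average. The blind forecast that the transition state would be central holds: the transition state is central.

Energies come last on the board. Unless something else is named, an energy here is a free energy (low modes after Grimme, 1 M) at ωB97M-V/def2-TZVP on geometries from B3LYP-D3(BJ)/def2-SVP in the gas phase, and a barrier is counted from the minimum at the reactant end of the path. The balance of the step itself comes to a reaction energy of 1.4 kcal/mol in free energy (low modes after Grimme, 1 M) between the minima at the two ends of the path at ωB97M-V/def2-TZVP//B3LYP-D3(BJ)/def2-SVP in the gas phase. Continuum media come next. Going from the gas phase to the SMD (solvation model based on density) continuum model of toluene at B3LYP-D3(BJ)/def2-SVP, in electronic energy, lowers the barrier, counted from the reactant at its lowest located minimum, by 1.6 kcal/mol. Going from the gas phase to the SMD (solvation model based on density) continuum model of acetonitrile at B3LYP-D3(BJ)/def2-SVP, in electronic energy, lowers the barrier, counted from the reactant at its lowest located minimum, by 2.9 kcal/mol.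

Now the climb itself. In the calculation, with the saddle point and the minima on both sides kept as optimised at B3LYP-D3(BJ)/def2-SVP, the barrier in free energy (low modes after Grimme, 1 M) above the minimum at the reactant end of the path in the gas phase comes to 24.0 kcal/mol at B3LYP-D3(BJ)/def2-SVP, 26.2 kcal/mol at B3LYP-D3(BJ)/def2-TZVP, 25.8 kcal/mol at PBE0-D3(BJ)/def2-SVP, 32.3 kcal/mol at ωB97X-D/def2-TZVP and 31.9 kcal/mol at ωB97M-V/def2-TZVP. The blind forecast of 28.0 kcal/mol for the barrier in free energy (low modes after Grimme, 1 M) above the minimum at the reactant end of the path at ωB97M-V/def2-TZVP//B3LYP-D3(BJ)/def2-SVP in the gas phase lies 3.9 kcal/mol under the calculated value.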